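The groups next to the reacting atoms can be read straight from the drawing: `CNC(=O)[CH2:7][CH2:1][O:2][C:6](SC)=[S:8]>>CNC(=O)[CH:7]=[CH2:1].CS[C:6](=[O:2])[SH:8]`. The step drawn here, read from left to right, is a Chugaev elimination. The starting material, `CNC(=O)[CH2:7][CH2:1][O:2][C:6](=[S:8])SC`, is a short chain with a functional group at each end. At one end stands a methylamide group, whose carbonyl carbon is joined to C7. C7 is a methylene carbon and carries H7 as one of its two hydrogens. Its neighbour C1 is a second methylene carbon, and C1 carries O2, the oxygen that links the chain to the sulfur-bearing end. O2 is joined to C6, and C6 bears three groups in all: O2, a methylthio group, and S8 as a thiocarbonyl sulfur, doubly bonded to it. So the chain from C7 runs through C1 and O2 to C6 and ends in S8, and H7 on C7 belongs to the same stretch of atoms. S8 takes H7: the H7-S8 bond forms and the H7-C7 bond breaks. The C1-O2 bond breaks as well, which cuts the chain in two. C7-C1 rises to a double bond, O2-C6 rises to a double bond, and C6-S8 drops to a single bond. At the saddle point the reacting atoms C7, C1, O2, C6, S8 and H7 form a ring of six atoms. The products are two molecules. In `[CH2:1]=[CH:7]C(=O)NC` the new carbon-carbon double bond stands next to the amide carbonyl, C7 bears one hydrogen and C1 is a methylene end. In `CS[C:6](=[O:2])[SH:8]` C6 bears a new carbonyl oxygen, O2, and S8 is a thiol sulfur bearing the former H7. Both barriers are electronic energies in the gas phase, counted from the reactant at its lowest located minimum, on geometries from B3LYP-D3(BJ)/def2-SVP. -2.1 kcal/mol: by so much this step's barrier moves from M06-2X/def2-TZVP, 45.1 kcal/mol, to ωB97M-V/def2-TZVP, 43.0 kcal/mol. The 94 steps of its class computed alike show -1.6 kcal/mol in the median for that change, eight of ten between -2.0 kcal/mol and -1.1 kcal/mol: this step lies under the lower end of that span. A next step of this class computed alike: its barrier at M06-2X/def2-TZVP plus the class's median, give or take 0.5 kcal/mol, is what to expect at ωB97M-V/def2-TZVP: it held in eight of ten or more of these steps. For this step too the sum came within the allowance: 43.5 kcal/mol, 0.5 kcal/mol from its barrier at ωB97M-V/def2-TZVP; the allowance is the longer of the span's two sides, so a step beyond the span's nearer end can still lie within the allowance; taken as it is, the barrier at M06-2X/def2-TZVP misses that at ωB97M-V/def2-TZVP by 2.1 kcal/mol; this step is itself among the 94 steps counted.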